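`[F:5][C:2][F:3].FC(F)(F)[C:1]#[C:8]c1ccc(Cl)cc1`

The bonds to be made and broken all lie between C1, C2 and C8, and the drawing names the atoms: `[F:5][C:2][F:3].FC(F)(F)[C:1]#[C:8]c1ccc(Cl)cc1>>FC(F)(F)[C:1]1=[C:8](c2ccc(Cl)cc2)[C@:2]1([F:5])[F:3]`. As drawn, from left to right, this step is an addition of a singlet carbene to an alkyne (a cyclopropene forms).

The left side holds two molecules. The carbene `[F:5][C:2][F:3]` is difluorocarbene: C2 carries F3 and F5 and has no other neighbour, which leaves it with two bonds and no formal charge. The alkyne `FC(F)(F)[C:1]#[C:8]c1ccc(Cl)cc1` has C1 and C8 as the two carbons of its triple bond. C1 bears a trifluoromethyl group, whose carbon holds three fluorines. C8 bears a para-chlorophenyl group, a six-membered benzene ring with the chlorine on the ring carbon opposite the point of attachment.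

The right side holds one molecule, the cyclopropene `FC(F)(F)[C:1]1=[C:8](c2ccc(Cl)cc2)[C:2]1([F:5])[F:3]`. Two bonds are new on this side: C2-C1 forms, and C2-C8 forms. C2 is bonded to both ends of the former alkyne, so a ring closes. That ring has three atoms: C2 comes from the carbene, and C1 and C8 come from the alkyne. No bond breaks in the drawing. In the product, C1-C8 is a double bond, and it lies inside the ring. C2 has four bonds in the product, two to fluorine and two to ring carbons. Neither C1 nor C8 carries a hydrogen. The product holds five fluorines, three in the trifluoromethyl group and two on C2. Every species is drawn neutral.

A reaction energy is the difference between the separate, relaxed molecules of the two sides; the two levels differ in how the energy is computed, not in the structures: the geometries are those of B3LYP-D3(BJ)/def2-SVP; the energies are electronic, in the gas phase. For this step the calculation gives a reaction energy of -54.8 kcal/mol at B3LYP/def2-SVP and of -58.7 kcal/mol at B3LYP-D3(BJ)/def2-SVP: the reaction energy shifts by -3.9 kcal/mol. Among the 239 steps counted for this class, shifts run from -7.8 kcal/mol to -3.3 kcal/mol in eight cases of ten, with a median of -4.7 kcal/mol; this step is among those counted and lies inside that span. For a further step of this class, take 4.7 kcal/mol off its reaction energy at B3LYP/def2-SVP to estimate the one at B3LYP-D3(BJ)/def2-SVP, with a margin of 3.1 kcal/mol, as far as that span reaches from the median; the margin is on the shift between the two levels alone, not on how accurate either level is. Applied to this step, the rule turns -54.8 kcal/mol into -59.5 kcal/mol (less 4.7 kcal/mol); the value computed at B3LYP-D3(BJ)/def2-SVP is -58.7 kcal/mol; the difference, 0.8 kcal/mol, is inside the margin. This step's reaction energy is better taken from ωB97M-V/def2-TZVP, which on the same geometries gives -52.0 kcal/mol.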